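`CN1[CH2:6][CH:7]=[C:1](C[Si](C)(C)C)[CH2:9]1`

Reading the drawing: the ring nitrogen carries a methyl group and is bonded to C6 and C9, C7 is bonded to C6, and C1 is bonded to C9, bears the trimethylsilylmethyl group and shares the ring's double bond with C7. The step as drawn: `CN1[CH2:6][CH:7]=[C:1](C[Si](C)(C)C)[CH2:9]1>>Cn1[cH:6][cH:7][c:1](C[Si](C)(C)C)[cH:9]1.[H][H]`. The step drawn here, read from left to right, is a loss of dihydrogen from a five-membered ring (a 1,4-elimination across the ring). H6-C6 and C9-H9 break, H6-H9 forms, C6-C7 and C1-C9 gain double-bond character, and C1-C7 loses double-bond character.

The forecaster reasoned that the step would be costly because two strong carbon-hydrogen bonds must stretch at once. It expected the new hydrogen-hydrogen bond to be only partly formed at the saddle point and the gain from the new ring to arrive mostly late. The forecaster thought the ring nitrogen should lower the cost somewhat by weakening the neighbouring carbon-hydrogen bonds. It expected the trimethylsilylmethyl group to barely shift the barrier.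

For the overall balance, the forecaster reasoned that two carbon-hydrogen bonds would be traded for one hydrogen-hydrogen bond and one new carbon-carbon pi bond. It expected a modest gain from a five-membered nitrogen ring, so the electronic balance should land slightly uphill.

For the numbers, what follows is electronic energy at ωB97M-V/def2-TZVP on geometries from B3LYP-D3(BJ)/def2-SVP in the gas phase wherever nothing else is named, with each barrier counted from the reactant at its lowest located minimum. The calculation puts the saddle point at a 47.8 kcal/mol barrier in electronic energy above the reactant at its lowest located minimum at ωB97M-V/def2-TZVP//B3LYP-D3(BJ)/def2-SVP in the gas phase. On that climb, the blind forecast of 42.0 kcal/mol for the barrier in electronic energy above the reactant at its lowest located minimum at ωB97M-V/def2-TZVP//B3LYP-D3(BJ)/def2-SVP in the gas phase was 5.8 kcal/mol too low.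

A second starting point exists. Taken that way, the saddle point stands at a 47.0 kcal/mol barrier in electronic energy above the minimum at the reactant end of the path at ωB97M-V/def2-TZVP//B3LYP-D3(BJ)/def2-SVP in the gas phase.

Now the same saddle point and minima under other levels. Next comes a 45.5 kcal/mol barrier in electronic energy above the reactant at its lowest located minimum at B3LYP-D3(BJ)/def2-SVP in the gas phase. Against that figure, going from B3LYP-D3(BJ)/def2-SVP to B3LYP/6-31G(d)//B3LYP-D3(BJ)/def2-SVP, in electronic energy in the gas phase, raises the barrier, counted from the reactant at its lowest located minimum, by 4.6 kcal/mol. Likewise, going from B3LYP-D3(BJ)/def2-SVP to M06-2X/6-311+G(d,p)//B3LYP-D3(BJ)/def2-SVP, in electronic energy in the gas phase, raises the barrier, counted from the reactant at its lowest located minimum, by 3.4 kcal/mol.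

The step ends in the ring product plus dihydrogen. The path closes with a reaction energy in electronic energy between the minima at the two ends of the path at ωB97M-V/def2-TZVP//B3LYP-D3(BJ)/def2-SVP in the gas phase that comes to 5.4 kcal/mol. Beside it stands a reaction energy in electronic energy between the minima at the two ends of the path at B3LYP-D3(BJ)/def2-SVP in the gas phase that comes to 3.7 kcal/mol. The third figure is a reaction energy in electronic energy between the separate, relaxed molecules of the two sides at ωB97M-V/def2-TZVP//B3LYP-D3(BJ)/def2-SVP in the gas phase that comes to 8.2 kcal/mol. The blind forecast of 2.0 kcal/mol for the reaction energy in electronic energy between the separate, relaxed molecules of the two sides at ωB97M-V/def2-TZVP//B3LYP-D3(BJ)/def2-SVP in the gas phase was 6.2 kcal/mol too low.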